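The bonds that have to be made and broken are read from the named atoms of `C[C:3](C)=[O+:8][O-:2].Fc1ccc(CC[SH:7])cc1>>C[C:3](C)([O:8][OH:2])[S:7]CCc1ccc(F)cc1`.

The step drawn here, read from left to right, is an addition of the S-H bond of a single thiol molecule across a carbonyl oxide, computed in the gas phase.

Two bonds form, C3-S7 and O2-H7, and one breaks, S7-H7. Each new bond joins an atom of one reactant to an atom of the other. The left side holds two molecules. The carbonyl oxide is a chain of three atoms, C3, O8 and O2: C3 carries two methyl groups and a double bond to O8, which bears the formal positive charge, while the terminal O2 bears the formal negative charge. The thiol has a benzene ring with a fluorine atom para to a two-carbon chain, and that chain ends in S7, which carries H7.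

The right side holds one neutral molecule, with no formal charge on any atom. C3-O8 drops to a single bond, and the new bond C3-S7 joins the two former molecules at C3. S7 is bonded to C3 in the place that H7 held, and it links C3 to the two-carbon chain of the former thiol. The former H7 is bonded to the terminal O2, and a hydroperoxide group stands on C3.

For both reaction energies the reactant side's energy is taken off the product side's: a difference between the separate, relaxed molecules of the two sides; the level is B3LYP-D3(BJ)/def2-SVP in the gas phase, for geometries and harmonic frequencies too; in this class two molecules become one; each species counts as an ideal gas at 1 atm, 298.15 K; what is called the entropy term is minus the temperature times the change of entropy: plus where entropy is lost, minus where it is gained.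

This step's reaction energy is -42.4 kcal/mol in electronic energy and -25.1 kcal/mol in free energy: a correction of +17.3 kcal/mol.

+13.5 kcal/mol is the entropy term by itself: two freely moving molecules have become one, which trades translation and rotation for vibration; beside the entropy term stands +3.8 kcal/mol of zero-point energy and thermal enthalpy.

Whatever the class, over 30,148 computed steps in which two molecules become one, the largest with 28 non-hydrogen atoms, the median of the corrections is +18.1 kcal/mol and four in five fall between +16.0 kcal/mol and +19.8 kcal/mol; a step of an unknown class can go by the rule by the count of molecules: add 18.1 kcal/mol to its electronic reaction energy, with a margin of 2.1 kcal/mol. That count is mostly of cycloadditions, though, and a whole class of any kind can lie outside its margin, often at about 15 kcal/mol.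

In this class by itself 92 steps are counted: a median correction of +17.8 kcal/mol, with four in five from +17.0 kcal/mol to +19.1 kcal/mol; the step told here stands inside that range.

On a further step of the class the estimate of the reaction energy in free energy is its electronic reaction energy plus 17.8 kcal/mol, with a margin of 1.3 kcal/mol, the greatest distance from the median inside that range; at least four in five of the counted steps lie within it; the two margins come from how far the corrections scatter; the error of the level itself is in neither.

On this step the rule by the count of molecules gives -24.3 kcal/mol against -25.1 kcal/mol computed: 0.8 kcal/mol apart, inside the count's margin of 2.1 kcal/mol.

With the class known, -42.4 kcal/mol plus 17.8 kcal/mol comes to -24.6 kcal/mol, which leaves 0.5 kcal/mol to the computed -25.1 kcal/mol, inside the class's margin of 1.3 kcal/mol; of the two the class's rule lands nearer.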